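I start with what is drawn. The first partner is `[H]/N=C1\C[O:2]\[C:5]1=N\[H]`. It is a ring of four atoms: the oxygen O2, the carbon C5, a second ring carbon and a methylene group. C5 carries an imine group outside the ring. So does the ring carbon next to it. O2 sits between C5 and the methylene group. The second partner is `[CH2:8]=[CH2:1]`, two methylene ends and nothing on them.

Now the product, `[H]/N=C1\C[O:2][CH2:1][CH2:8]\[C:5]1=N\[H]`. It is a ring of six atoms. C1 and C8 stand between O2 and C5. So I know what has to happen. C8-C5 forms. C1-O2 forms. C5-O2 breaks. The link C1-C8 drops to a single bond. The four reacting atoms O2, C5, C8 and C1 make up the ring at the saddle point.

What would one say from the structures alone? The forecaster reasoned that the small ring should open at C5-O2 as the opening motion, with the electron pair going to oxygen. It thought that the imine nitrogen would support the carbon left short of electrons. The forecaster argued that the alkene should then bond to C5, and that the oxygen would close onto C1 at the end. From that it expected C5-O2 to change before C8-C5, and it expected a path in two stages through one saddle point. The forecaster judged that an alkene with no helping groups should make the climb demanding, and that charge separation in an empty medium would be costly. It expected the ring bond to be much stretched and the new carbon-carbon bond developed at the top, so the saddle point should sit midway.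

Now I walk the path. I fix my conventions: energies are given in electronic energy at B3LYP-D3(BJ)/def2-SVP in the gas phase, unless something else is named, and a barrier is counted from the complex of the two partners. And also: bond orders are Wiberg bond orders in the IAO basis and charges are IAO charges.

I look at the reactant end and ask where the four atoms stand there. In the calculation, at 3% of the stretch of the path in which the bonds change the electronic energy at B3LYP-D3(BJ)/def2-SVP in the gas phase is 26.8 kcal/mol above the complex of the two partners, with C8-C5 at 2.37 Å (bond order 0.06), C1-O2 at 2.30 Å (0.03), C5-O2 at 1.46 Å (0.92).

Next I want the top of the hill. The computed path has a barrier in electronic energy above the complex of the two partners at B3LYP-D3(BJ)/def2-SVP in the gas phase that comes to 59.7 kcal/mol. Beside it stands a barrier in electronic energy above the complex of the two partners at ωB97M-V/def2-TZVP//B3LYP-D3(BJ)/def2-SVP in the gas phase that comes to 65.0 kcal/mol. On the height, the blind forecast of 35.0 kcal/mol for the barrier in electronic energy above the complex of the two partners at B3LYP-D3(BJ)/def2-SVP in the gas phase lies 24.7 kcal/mol under the calculated value.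

Where on the path is that top? The transition state lies at 44% of the stretch of the path in which the bonds change. As to its position, the blind forecast that the transition state would be central holds: judged by how far the bond changes have come, the transition state is central.

Do the ring bond and the carbon-carbon bond go one after the other? Each has its own mark: C5-O2 reaches half of its change at 45% of the stretch of the path in which the bonds change, and C8-C5 reaches half of its change at 47% of that stretch. Concerning the sequence, the blind forecast that C5-O2 would change before C8-C5 along the path stays open: the calculation does not settle it.

I move on past the top and look at the same three contacts on the product side. There, at 73% of the stretch of the path in which the bonds change the electronic energy at B3LYP-D3(BJ)/def2-SVP in the gas phase is 30.4 kcal/mol above the complex of the two partners, with C8-C5 at 1.74 Å (bond order 0.84), C1-O2 at 1.81 Å (0.77), C5-O2 at 1.98 Å (0.17).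

One question is left, the shape of the whole path. The blind forecast that the path would run in two stages does not hold: the path has a single stage.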